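Let us start at the reactant end of the path, with every bond as drawn. This is the reaction in front of you: `COC/[CH:9]=[N+:4]1/CCC(=O)[N-:3]1.C[CH:2]=[O:6]>>COC[C@H:9]1[N:4]2CCC(=O)[N:3]2[O:6][C@@H:2]1C`. As drawn, from left to right, this step is a 1,3-dipolar cycloaddition of an azomethine imine to a carbonyl group. This way round is one of two ways in which these two partners could add; calculation alone does not settle which way such partners take in an experiment.

Take the left-hand molecule. You have a five-membered ring made of N3, N4, two methylene carbons and a carbonyl carbon. N3 carries the formal negative charge and is bonded to that carbonyl carbon. N4 carries the formal positive charge and is double-bonded to C9, which stands outside the ring. C9 bears one hydrogen and a methoxymethyl group. The three atoms C9, N4 and N3 make up the dipole, with N4 as its middle atom. Now the other molecule: C2 carries a methyl group and a hydrogen, and it is double-bonded to O6.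

Compare the two sides of the arrow and you can name the changes yourself. Two bonds form, C9-C2 and N3-O6. C9-N4 drops to a single bond. C2-O6 drops to a single bond as well. A new five-membered ring closes through C9, N4, N3, O6 and C2, and it shares both nitrogens with the old ring. In the product neither nitrogen carries a formal charge.

Two things are open: where the transition state lies, and whether the bonds change together or one after the other. You will need two conventions to follow the numbers. What follows is electronic energy at B3LYP-D3(BJ)/def2-SVP in the gas phase, with each barrier counted from the complex of the two partners, wherever nothing else is named. Bond orders are Wiberg bond orders in the IAO basis.

Keep your eye on the pairs C9 and C2, N3 and O6. In the calculation, the point at 3% of the stretch of the path in which the bonds change has an electronic energy at B3LYP-D3(BJ)/def2-SVP in the gas phase of 14.1 kcal/mol above the complex of the two partners, with 2.55 Å for C9-C2 (bond order 0.08), 2.53 Å for N3-O6 (0.04).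

Look at C9-C2 again, and at N3-O6. The point at 50% of that stretch has an energy of 30.5 kcal/mol, with 1.86 Å for C9-C2 (bond order 0.56), 2.19 Å for N3-O6 (0.24).

The point at 50% of that stretch is not the path's end: its energy stands 5.3 kcal/mol above the minimum at the product end of the path. The calculation gives a 25.2 kcal/mol reaction energy between the minima at the two ends of the path, in electronic energy at B3LYP-D3(BJ)/def2-SVP in the gas phase.

Where does the transition state lie? The transition state is reached at 59% of the stretch of the path in which the bonds change. How high is that saddle point? You are looking at a barrier that comes to 31.0 kcal/mol above the complex of the two partners, in electronic energy at B3LYP-D3(BJ)/def2-SVP in the gas phase. Beside it stands a barrier that comes to 33.1 kcal/mol above the complex of the two partners, in electronic energy at ωB97M-V/def2-TZVP//B3LYP-D3(BJ)/def2-SVP in the gas phase.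

How far have the two new bonds come at that saddle point? The two forming bonds have made 56% of their change in bond order at the transition state, on average: by that measure (under 40% early, over 60% late) it is central; where it lies on the way, in per cent of the stretch, is another measure.

Do the bonds change together or one after the other? Along the path N3-O6 lags behind C9-C2. Along the path the bonds change in one stage. Now put a place on the path to each of the two new bonds. C9-C2 reaches half of its change at 45% of the stretch of the path in which the bonds change, and N3-O6 reaches half of its change at 69% of that stretch. This step's reaction energy is better taken from ωB97M-V/def2-TZVP, which on the same geometries gives +18.1 kcal/mol.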